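I start from the drawing: `O=[N+]([O-])c1cccc(-[c:8]2[n:9][n:2][cH:3][n:10][n:4]2)c1.CO[C:7]#[CH:6]>>CO[C:7]1=[CH:6][C@@:8]2(c3cccc([N+](=O)[O-])c3)[N:9]=[N:2][C@@H:3]1[N:10]=[N:4]2`

I read the ring on the left. It has six atoms, four of them nitrogen: N9, N2, N10 and N4. C8 and C3 are its two carbons, and they face each other across the ring. C8 carries the nitrophenyl group. C3 carries a hydrogen. Now the alkyne. C7 carries the methoxy group and C6 carries a hydrogen.

Next I pair the atoms. C8-C6 forms. C3-C7 forms. That puts the hydrogen-bearing alkyne carbon on the carbon with the nitrophenyl group, and the methoxy-bearing alkyne carbon on the ring carbon with the hydrogen. C6-C7 is a double bond in the drawn product. N9-N2 and N4-N10 are double bonds there too. C8-N9, C8-N4, N2-C3 and N10-C3 are single bonds there.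

As drawn, from left to right, this step is a Diels-Alder reaction of an azine with an alkyne.

I have the bonds, and now I want the energies. The saddle point and the minima on both sides were optimised at B3LYP-D3(BJ)/def2-SVP. Every other level is a single point on those geometries. Three questions are open. What does each other level do to the barrier? How high is the barrier at each level? What is the reaction energy at each level?

The level is B3LYP-D3(BJ)/def2-SVP in the gas phase, the energies are given in electronic energy and a barrier is counted from the separated molecules, unless something else is named.

I take the shifts now, beginning with the level whose name differs in the basis set alone. In electronic energy in the gas phase, the change from B3LYP-D3(BJ)/def2-SVP to B3LYP-D3(BJ)/6-31G(d)//B3LYP-D3(BJ)/def2-SVP lowers the barrier, counted from the separated molecules, by 1.8 kcal/mol.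

Three levels remain, and each of them changes both parts of the name. I go through them one at a time. In electronic energy in the gas phase, the change from B3LYP-D3(BJ)/def2-SVP to M06-2X/def2-TZVP//B3LYP-D3(BJ)/def2-SVP raises the barrier, counted from the separated molecules, by 3.9 kcal/mol. Now the next name. In electronic energy in the gas phase, the change from B3LYP-D3(BJ)/def2-SVP to PBE0-D3(BJ)/def2-TZVP//B3LYP-D3(BJ)/def2-SVP lowers the barrier, counted from the separated molecules, by 1.1 kcal/mol. One name is left. In electronic energy in the gas phase, the change from B3LYP-D3(BJ)/def2-SVP to ωB97X-D/def2-TZVP//B3LYP-D3(BJ)/def2-SVP raises the barrier, counted from the separated molecules, by 6.2 kcal/mol.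

That settles the shifts. I turn to the barriers themselves, with the geometry's own level at the head of the list and the others in the same order. The barrier in electronic energy above the separated molecules in the gas phase, always with the saddle point and the minima on both sides as optimised at B3LYP-D3(BJ)/def2-SVP, comes to 12.5 kcal/mol at B3LYP-D3(BJ)/def2-SVP, 10.7 kcal/mol at B3LYP-D3(BJ)/6-31G(d), 16.4 kcal/mol at M06-2X/def2-TZVP, 11.4 kcal/mol at PBE0-D3(BJ)/def2-TZVP and 18.7 kcal/mol at ωB97X-D/def2-TZVP.

Now the second end of the path: the bicyclic product against the two separate molecules. I begin at the geometry's own level, where the calculation finds a reaction energy that comes to -44.5 kcal/mol in electronic energy between the separate, relaxed molecules of the two sides at B3LYP-D3(BJ)/def2-SVP in the gas phase. I keep the order of names. Next comes a reaction energy that comes to -47.9 kcal/mol in electronic energy between the separate, relaxed molecules of the two sides at B3LYP-D3(BJ)/6-31G(d)//B3LYP-D3(BJ)/def2-SVP in the gas phase. After that I write down a reaction energy that comes to -42.8 kcal/mol in electronic energy between the separate, relaxed molecules of the two sides at M06-2X/def2-TZVP//B3LYP-D3(BJ)/def2-SVP in the gas phase. Then I have a reaction energy that comes to -51.0 kcal/mol in electronic energy between the separate, relaxed molecules of the two sides at PBE0-D3(BJ)/def2-TZVP//B3LYP-D3(BJ)/def2-SVP in the gas phase. The list closes with a reaction energy that comes to -44.3 kcal/mol in electronic energy between the separate, relaxed molecules of the two sides at ωB97X-D/def2-TZVP//B3LYP-D3(BJ)/def2-SVP in the gas phase.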